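What barrier and what transition state does the step `CC[C:5](=O)[O:8]/[CH:4]=[N:2]/C(OC)OC>>CC[C:5](=O)[N:2](C(OC)OC)[CH:4]=[O:8]` have? On seeing the structures, the forecaster pictured the propanoyl group passing from O8 to N2 in one event. The step drawn here, read from left to right, is a Mumm rearrangement. The drawing shows what has to change: N2-C5 forms and O8-C5 breaks, while C4-O8 rises to a double bond and C4-N2 drops to a single bond. N2 carries the dimethoxymethyl group, C5 carries the ethyl group and its carbonyl oxygen, and C4 links N2 and O8 in both structures.

The forecaster pictured a ring through N2, C4, O8 and C5 at the transition state, with N2 attacking C5 through its lone pair while O8-C5 stretched. The forecaster reasoned that the angles at C4 and C5 would be forced away from their preferred values. It also thought, mistakenly, that the lone pair on N2 would be partly tied up in conjugation with the carbon-oxygen linkage (that lone pair lies in the imine plane, orthogonal to the π system), and it thought that the dimethoxymethyl group would make N2 a weaker nucleophile. The carbonyl oxygen on C5 should accept charge as the geometry there turned tetrahedral, and that was expected to help. From these effects the forecaster judged how high the barrier should stand. The forecaster expected N2-C5 and O8-C5 to come out alike in length, since it pictured a symmetric arrangement of the reacting atoms. It argued that the tight ring would keep any asymmetry small, and it concluded that the transition state would be central.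

Now the energies. The setting, unless another is named: electronic energy with zero-point energy, ωB97M-V/def2-TZVP//B3LYP-D3(BJ)/def2-SVP, the gas phase, with a barrier measured from the reactant at its lowest located minimum. Between the two ends of the step, the calculation places a -16.9 kcal/mol reaction energy between the reactant and the product, each at its lowest located minimum, in electronic energy with zero-point energy at ωB97M-V/def2-TZVP//B3LYP-D3(BJ)/def2-SVP in the gas phase. On the medium, going from the gas phase to the SMD (solvation model based on density) continuum model of acetonitrile at B3LYP-D3(BJ)/def2-SVP, in electronic energy, moves the barrier, counted from the reactant at its lowest located minimum, by 0.9 kcal/mol: the two values count as about the same. For the other continuum medium, going from the gas phase to the SMD (solvation model based on density) continuum model of toluene at B3LYP-D3(BJ)/def2-SVP, in electronic energy, moves the barrier, counted from the reactant at its lowest located minimum, by 0.9 kcal/mol: the two values count as about the same. The height of the barrier comes next: with the saddle point and the minima on both sides kept as optimised at B3LYP-D3(BJ)/def2-SVP, the barrier in electronic energy with zero-point energy above the reactant at its lowest located minimum in the gas phase comes to 16.2 kcal/mol at B3LYP-D3(BJ)/def2-SVP, 18.6 kcal/mol at B3LYP/6-31G(d), 16.1 kcal/mol at PBE0-D3(BJ)/def2-TZVP, 18.1 kcal/mol at ωB97X-D/def2-TZVP and 18.1 kcal/mol at ωB97M-V/def2-TZVP. The blind forecast of 32.0 kcal/mol for the barrier in electronic energy with zero-point energy above the reactant at its lowest located minimum at ωB97M-V/def2-TZVP//B3LYP-D3(BJ)/def2-SVP in the gas phase proved 13.9 kcal/mol too high.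

The geometry comes next. The optimised structures give the forming bond an N2-C5 distance of 1.44 Å at the product end of the path and an N2-C5 distance of 1.94 Å at the transition state. The forecast of 1.88 Å for N2-C5 proved 0.06 Å too short, which counts as a hit. For the breaking bond, the calculation has an O8-C5 distance of 1.41 Å at the reactant end of the path and an O8-C5 distance of 1.83 Å at the transition state. The forecast of 1.80 Å for O8-C5 proved 0.03 Å too short, which counts as a hit.

What remains is the electronic look of the saddle region. The bond orders are of Wiberg's kind, in the IAO basis and the charges are IAO charges, at B3LYP-D3(BJ)/def2-SVP. The atom O8 has a charge of -0.32 e on O8 at the reactant end of the path and a charge of -0.43 e on O8 at the transition state. The atom N2 has a charge of -0.35 e on N2 at the reactant end of the path and a charge of -0.32 e on N2 at the transition state. The forming and breaking bonds carry an N2-C5 bond order of 0.39 and an O8-C5 bond order of 0.42. The two bonds at C4 carry a C4-O8 bond order of 1.38 and a C4-N2 bond order of 1.55. Along the path, N2-C5 has covered 38% of the way to its product bond order, and O8-C5 has covered 54% of the way to its product bond order. The two forming and breaking bonds have made 46% of their change in bond order on average. The blind forecast that the transition state would be central holds: the saddle point is central.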